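How high is the barrier of the step `CC(C)(C)c1cc2c(N/N=C/c3ccc4c(c3)C[N@+:5]([CH2:7][CH:4]=[CH2:6])([O-:3])C4)ncnc2s1>>c1nc(c2c(sc(c2)C(C)(C)C)n1)N/N=C/c1ccc2C[N:5]([O:3][CH2:6][CH:4]=[CH2:7])Cc2c1`, and how long are C6-O3 and C7-N5 at its transition state?

The forecaster thought the allyl group would migrate from nitrogen to oxygen in one cyclic transition state. Read left to right, the step is a [2,3]-sigmatropic shift of an N-allyl amine oxide. In the reactant as drawn, N5 bears a formal positive charge and O3 a formal negative charge, C7 is bonded to N5, and C6 and C4 share a double bond. In the product N5 and O3 are neutral and remain bonded to each other: C7-N5 breaks, C6-O3 forms, C6-C4 falls to a single bond and C4-C7 becomes a double bond.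

The forecaster argued that neutralising the charge-separated nitrogen-oxygen dipole should be especially rewarding in the gas phase. It reasoned that nothing there would stabilise the charged reactant. It judged the oxide oxygen a strong nucleophile and the allyl unit a good migrating group. The forecaster also reasoned that a cyclic path should need no radical pair, and it expected a moderate barrier. The forecaster concluded that the transition state should come early. It expected a long forming C6-O3 bond at that point, since it judged the step early. The forecaster also expected a clearly stretched C7-N5 bond, since it reasoned that weakening of the bond to the positively charged nitrogen should dominate the process.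

Behind both energies and geometries stands OrbMol v2, a neural network potential. The scale is gas-phase electronic energy, from the minimum at the start of the path. For this step, the calculation arrives at a barrier that comes to 22.8 kcal/mol. The blind forecast of 18.0 kcal/mol for the barrier lay 4.8 kcal/mol too low. The barrier rests on one initial conformer.

The next question concerns the bonds at the saddle point. Bond orders are of Wiberg's kind, by GFN2-xTB. The two bonds of the allyl unit appear with a C4-C7 bond order of 1.48 in the transition state and a C6-C4 bond order of 1.40. The bond that forms and the bond that breaks come with a C6-O3 bond order of 0.47 and a C7-N5 bond order of 0.37. By these bond orders, the transition state comes later than the forecaster expected.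

The lengths answer the second part of the question. For the new bond, the optimised product has C6-O3 measuring 1.43 Å at the product end of the path, and the saddle point structure has C6-O3 at 1.90 Å at the saddle point. The guess of 2.08 Å for C6-O3 ended up 0.18 Å too long. The reactant has a C7-N5 separation of 1.51 Å at the reactant end, and the saddle point structure has C7-N5 at 1.96 Å at the saddle. The forecast of 1.95 Å for C7-N5 came out 0.01 Å too short. The potential imitates ωB97M-V with def2-TZVPD. To agree with DFT on like steps, the energy of the saddle point was lowered by three tenths of a kcal/mol.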